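The bonds to be made and broken are named by the labels of `[CH3:1][OH:8].C1CC([C:4](C2CC2)=[O:5])C1>>[CH2:1]=[O:8].C1CC([C@H:4](C2CC2)[OH:5])C1`: H1-C4 forms, H8-O5 forms, H1-C1 breaks and O8-H8 breaks. The step drawn here, read from left to right, is an uncatalysed transfer of two hydrogens from an alcohol to a carbonyl group. The alcohol is methanol, `[CH3:1][OH:8]`, in which C1 bears H1 and two further hydrogens without labels, and O8 bears H8. The carbonyl compound is the ketone `C1CC([C:4](C2CC2)=[O:5])C1`. Its carbonyl carbon C4 is double-bonded to O5 and carries two rings, a cyclopropyl group with three ring carbons and a cyclobutyl group with four. C1-O8 rises to a double bond, and C4-O5 drops to a single bond. One product is formaldehyde, `[CH2:1]=[O:8]`, with C1 bearing the two unnamed hydrogens. The other is the alcohol `[OH:5][C@H:4](C1CCC1)C1CC1`, in which C4 bears the former H1, O5 and both rings and is drawn with one definite configuration, while O5 bears the former H8. The barriers told here are electronic energies, all at B3LYP-D3(BJ)/def2-SVP; barriers are heights above the separated molecules; every structure stays as optimised in the gas phase; a solvent model changes the energy alone. The barrier of this step is 24.1 kcal/mol in the gas phase, 25.5 kcal/mol in a conductor-like polarizable continuum model of toluene, and the shift is +1.4 kcal/mol. Among the steps counted for the class, 249 in all, eight of ten shifts lie from +1.0 kcal/mol to +1.7 kcal/mol, around a median of +1.4 kcal/mol; this step is one of the counted; it lies within that span. Where a further step of this class comes in, add 1.4 kcal/mol to the value in the gas phase, and the result estimates that step's barrier in the conductor-like model of toluene; that estimate has a margin of 0.4 kcal/mol, the farthest that the span runs from its median; the margin speaks of the shift alone and leaves open whether the continuum model is right. Put to this step, the rule gives 24.1 kcal/mol plus 1.4 kcal/mol, or 25.5 kcal/mol: to the tenth the barrier computed in the conductor-like model of toluene; had nothing been added, 1.4 kcal/mol would lie between the two. With the geometries unchanged, a better level, ωB97M-V/def2-TZVP, gives this step a gas-phase barrier of 32.9 kcal/mol.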